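Bonds to make and break, as drawn in `CCOc1cc[c:2]([O:3][C:5](SC)=[S:4])cc1>>CCOc1cc[c:2]([S:4][C:5](SC)=[O:3])cc1`: C2-S4 forms, C2-O3 breaks. The step drawn here, read from left to right, is a 1,3 shift of an aryl group from oxygen to sulfur in O-aryl thiono compounds.

Reactant side first. The molecule is a benzene ring with two substituents para to one another. One is an ethoxy group, held through its oxygen. The other stands on C2, a ring carbon with no hydrogen, and begins with O3, a two-coordinate oxygen with single bonds to C2 and C5. C5 is a thiocarbonyl carbon: it has a double bond to S4, a terminal sulfur, and a single bond to the sulfur of a methylthio group.

Product side. The ring carbon C2, para to the carbon with the ethoxy group, now bears S4. This sulfur is two-coordinate, with single bonds to C2 and C5. C5 is a carbonyl carbon, with O3 as its terminal oxygen and the methylthio sulfur as its third partner. The molecule is an aryl sulfur compound, with two sulfurs on one carbonyl carbon.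

Between C5 and two of its chalcogens, the drawing swaps the bond types: O3-C5 rises to a double bond, and C5-S4 drops to a single bond.

Electronic energies in the gas phase are used throughout; one set of geometries, optimised at B3LYP-D3(BJ)/def2-SVP, serves both levels; each reaction energy is taken between the reactant and the product, each at its lowest located minimum. The reaction energy of this step is -14.6 kcal/mol at M06-2X/def2-TZVP, -15.8 kcal/mol at ωB97M-V/def2-TZVP: a shift of -1.2 kcal/mol. In this class, with 253 steps counted, shifts run from -1.5 kcal/mol to -1.1 kcal/mol in eight cases of ten, with a median of -1.2 kcal/mol; among those counted, this step lies inside that span. For a further step of this class, the class's rule gives that step's reaction energy at ωB97M-V/def2-TZVP as the one at M06-2X/def2-TZVP less 1.2 kcal/mol, with a margin of 0.3 kcal/mol (how far that span reaches from its median); such a margin covers the move from one level to the other and says nothing of the error left at the second. Worked on this step, -14.6 kcal/mol less 1.2 kcal/mol makes -15.8 kcal/mol: the value at ωB97M-V/def2-TZVP, to the tenth; without the median shift the two values lie 1.2 kcal/mol apart.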